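The question is which bonds change in `COC(=O)[c:7]1nc[cH:5][n:1][n:8]1.c1cncc([C:3]#[CH:2])c1>>COC(=O)[c:7]1nc[cH:5][c:3](-c2cccnc2)[cH:2]1.[N:1]#[N:8]`, how high the barrier stands, and in what sequence the bonds go.

The ring of `COC(=O)[c:7]1nc[cH:5][n:1][n:8]1` has six members, three of them nitrogen atoms. The methyl ester group sits on C7, and C7 is bonded to N8 on one side and to the third ring nitrogen on the other. C5 carries a hydrogen and is bonded to N1, and N1 is bonded to N8, so the two adjacent nitrogen atoms stand between C5 and C7. C7 and C5 are three bonds apart whichever way round the ring one counts. In `[CH:2]#[C:3]c1cccnc1` the triple bond joins C2, which carries the terminal hydrogen, to C3, which carries the pyridine ring. The drawn product `COC(=O)[c:7]1[cH:2][c:3](-c2cccnc2)[cH:5]cn1` links the ester-bearing C7 to C2 and the hydrogen-bearing C5 to C3: two bonds form, C7-C2 and C5-C3. Two bonds break, C7-N8 and N1-C5, and N1 and N8 leave as `N#N`. The new ring keeps the third nitrogen and takes in C2 and C3 as members.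

As drawn, from left to right, this step is a Diels-Alder reaction of a triazine or pyridazine with an alkyne in which dinitrogen leaves in the same kinetic step. From the saddle point the path followed at this level leads down to the aromatic ring and N2 and passes the bicyclic adduct's geometry without stopping at a minimum.

Two things stay open from the drawing alone: where the transition state lies, and in what sequence the bonds go. Throughout, energies are given in electronic energy at B3LYP-D3(BJ)/def2-SVP in the gas phase, unless something else is named, and a barrier is counted from the complex of the two partners. Likewise, charges are IAO charges and bond orders are Wiberg bond orders in the IAO basis.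

The atoms to watch are C2 on C7 and C3 on C5, with the ring bonds C7-N8 and N1-C5 beside them: at 1% of the stretch of the path in which the bonds change the electronic energy at B3LYP-D3(BJ)/def2-SVP in the gas phase is 17.7 kcal/mol above the complex of the two partners, with C7-C2 at 2.37 Å (bond order 0.11), C5-C3 at 2.60 Å (0.07), C7-N8 at 1.35 Å (1.37), N1-C5 at 1.34 Å (1.44).

Where does the transition state lie? The transition state comes at 17% of the stretch of the path in which the bonds change. The calculation gives a barrier in electronic energy above the complex of the two partners at B3LYP-D3(BJ)/def2-SVP in the gas phase that comes to 25.7 kcal/mol. Beside it stands a barrier in electronic energy above the complex of the two partners at ωB97M-V/def2-TZVP//B3LYP-D3(BJ)/def2-SVP in the gas phase that comes to 27.3 kcal/mol.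

How far have the four bonds come at that saddle point? The four forming and breaking bonds have made 20% of their change in bond order at the transition state, on average: by that measure (under 40% early, over 60% late) it is early; where it lies on the way, in per cent of the stretch, is another measure. Bond by bond, at the transition state, N1-C5 is less advanced than C7-C2, and at the transition state, C5-C3 and C7-N8 are about equally far along.

Do the bonds change together or one after the other? Along the path C7-C2 changes before C7-N8, and along the path C7-C2 changes before N1-C5. For C5-C3, along the path C5-C3 changes before C7-N8, and along the path C5-C3 changes before N1-C5. In the calculation, C7-C2 reaches half of its change at 27% of the stretch of the path in which the bonds change, and C5-C3 reaches half of its change at 36% of that stretch. On the ring side, C7-N8 reaches half of its change at 62% of that stretch, and N1-C5 reaches half of its change at 66% of that stretch. The path runs in two stages through a single transition state, with no minimum between them.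

Now return to C7-N8 and N1-C5, with C7-C2 and C5-C3 beside them: at 98% of the stretch of the path in which the bonds change the electronic energy at B3LYP-D3(BJ)/def2-SVP in the gas phase is 60.6 kcal/mol below the complex of the two partners, with C7-C2 at 1.42 Å (bond order 1.31), C5-C3 at 1.42 Å (1.32), C7-N8 at 2.31 Å (0.08), N1-C5 at 2.27 Å (0.10). The point at 98% of that stretch is not the path's end: its energy stands 38.2 kcal/mol above the minimum at the product end of the path. The calculation assigns the step a -98.8 kcal/mol reaction energy in electronic energy between the minima at the two ends of the path at B3LYP-D3(BJ)/def2-SVP in the gas phase.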